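`C[Si:1](C)(C)[CH2:7][C:3](CC#N)=[O:9]>>C[Si:1](C)(C)[O:9][C:3](CC#N)=[CH2:7]`

`C[Si:1](C)(C)[CH2:7][C:3](C1CC1)=[O:9]>>C[Si:1](C)(C)[O:9][C:3](C1CC1)=[CH2:7]`

Taken from left to right as drawn, the one reaction is a 1,3-shift of a silyl group from carbon to oxygen and so is the other.

One group separates these two reactions: the cyanomethyl member has a cyanomethyl group on C3, and the cyclopropyl member has a cyclopropyl group on that atom. The cyanomethyl group is a methylene carbon carrying a cyano group. The cyclopropyl group is a three-membered carbon ring, joined through one of its carbons. On the left-hand side, each member is a ketone: C3 is the carbonyl carbon, O9 is its oxygen, and C7 is a methylene carbon joining C3 to Si1 of a trimethylsilyl group. On the right-hand side, each member is a silyl enol ether, with the trimethylsilyl group on O9 and C7 as a terminal methylene carbon. In both members, Si1-O9 is the new bond and Si1-C7 is gone. C7-C3 rises to a double bond, and C3-O9 drops to a single bond. The changed group sits directly on C3 on both sides, so it stands on an atom whose bonds change. One atom lies between C3 and Si1: C7 on the left-hand side, O9 on the right-hand side. In the cyanomethyl member, a methylene carbon lies between C3 and the cyano group; in the cyclopropyl member, a ring carbon is bonded to C3.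

A reaction energy is, for both members, the difference between the reactant and the product, each at its lowest located minimum, left-hand side subtracted from right-hand side; neither kind of energy has structures of its own: structures and harmonic frequencies are those of B3LYP-D3(BJ)/def2-SVP; two reaction energies within 1.0 kcal/mol of each other are too close to call; otherwise the more negative one is named as the lower; neither the level nor the medium changes: each number is a reaction energy at B3LYP-D3(BJ)/def2-SVP in the gas phase; each free energy is that of ideal gases at 1 atm and 298.15 K. The cyanomethyl member's reaction energy in electronic energy amounts to -7.8 kcal/mol, the cyclopropyl member's to -5.8 kcal/mol: the cyanomethyl member is lower in reaction energy by 2.0 kcal/mol. Taken in free energy, the reaction energy is -7.6 kcal/mol in the cyanomethyl member's case and -6.1 kcal/mol in the cyclopropyl member's; the two differ by 1.5 kcal/mol, with the cyanomethyl member the lower. The cyclopropyl member's reaction energy less the cyanomethyl member's equals the energy of an exchange on paper, in which the cyclopropyl member's reaction runs forwards and the cyanomethyl member's backwards. Between electronic energy and free energy the shifts in reaction energy are +0.2 kcal/mol for the cyanomethyl member, -0.3 kcal/mol for the cyclopropyl member: the difference goes from +2.0 kcal/mol to +1.5 kcal/mol, a change of 0.5 kcal/mol. In this class, where 196 pairs of 185 reactions are counted, 0.6 kcal/mol is the median size of a difference's change, 0.5 kcal/mol that of a reaction energy's shift; in eight pairs out of ten the change is 1.2 kcal/mol or less; a lower member can be named in electronic energy in 145 pairs: in free energy the same member is lower in 136, the other in none, and the call is too close in 9; this pair was itself counted. On a further pair from this class, the difference in electronic energy is kept as the estimate in free energy, with 1.2 kcal/mol either way covering eight cases out of ten; the lower member stays the lower in 136 of 145 pairs that can be ranked; single reaction energies are shifted no more than differences in this class: 0.5 kcal/mol against 0.6 kcal/mol in the median; whether the harmonic treatment is right in itself, these counts do not say. For this pair the rule is off by 0.5 kcal/mol, a miss within the 1.2 kcal/mol that covers eight pairs in ten; and the cyanomethyl member keeps the lower reaction energy from electronic energy to free energy.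

How often such an estimate holds was counted on some computed cases of the class; for further cases it may hold less often.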